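`C[Si](C)(C)[CH:9]=[C:3]=O.CC(C)[CH:5]=[O:7]`

C9-C5 forms and C3-O7 forms, while C9-C3 drops to a single bond and C5-O7 drops to a single bond. Those are all the changes at the reacting atoms, and the labelled equation is `C[Si](C)(C)[CH:9]=[C:3]=O.CC(C)[CH:5]=[O:7]>>CC(C)[C@H:5]1[C@H:9]([Si](C)(C)C)[C:3](=O)[O:7]1`.

Two molecules go in. One is trimethylsilylketene, `C[Si](C)(C)C=C=O`, labelled `C[Si](C)(C)[CH:9]=[C:3]=O`. Its end carbon C9 carries the trimethylsilyl group and one hydrogen and is double-bonded to C3, the central carbon of the ketene. C3 is in turn double-bonded to an oxygen that carries no label. The other molecule is isobutyraldehyde, `CC(C)C=O`, labelled `CC(C)[CH:5]=[O:7]`. Its carbonyl carbon C5 carries an isopropyl group and one hydrogen, and O7 is its carbonyl oxygen.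

Nothing is lost on the way: every atom of both molecules turns up in the product, `CC(C)[C@@H]1OC(=O)[C@H]1[Si](C)(C)C`, labelled `CC(C)[C@H:5]1[C@H:9]([Si](C)(C)C)[C:3](=O)[O:7]1`. That product is a cyclic ester with a four-membered ring of three carbons and one oxygen. The ring atoms run C3, C9, C5, O7. C3 keeps its unlabelled oxygen, now the carbonyl oxygen of the ester, and O7 is now the ring oxygen. The trimethylsilyl group stays on C9, which stands in the ring between the carbonyl carbon C3 and C5, and C9 keeps its hydrogen. The isopropyl group stays on C5, which keeps its hydrogen too and is bonded to the ring oxygen O7. The silicon group and the isopropyl group thus stand on neighbouring ring carbons. C5 and C9 are both stereocentres in the product, and the drawing gives each a defined configuration.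

31 reactions that we have computed ourselves make up a card of this reaction's class: each, as drawn, a [2+2] cycloaddition of a ketene with a carbonyl compound to a beta-lactone, each with a path that joins its two ends; all of them pair a monosubstituted ketene with an aliphatic aldehyde, come from parent structures in which the group on the ketene's end carbon and the group on the aldehyde's carbonyl carbon are varied, and have 9 to 12 non-hydrogen atoms in all; of this reaction the same holds, and the card was counted without it. At ωB97M-V/def2-TZVP//B3LYP-D3(BJ)/def2-SVP in the gas phase, all energies are electronic; a barrier counts from the separated molecules. The card's median barrier, 17.9 kcal/mol, serves as the estimate for this reaction; eight of ten of the card's barriers lie between 11.7 kcal/mol and 23.1 kcal/mol. The card's test on itself: each member is left out in turn and given the median of the others; the mean absolute error is 3.3 kcal/mol, and 48% of the estimates lie within two kcal/mol. This reaction's barrier from the calculation itself is 29.6 kcal/mol. This barrier lies over the upper end of the span in which eight of ten of the card's barriers lie. The estimate missed by 11.7 kcal/mol, too low; that is larger than the card's mean error of 3.3 kcal/mol. At the saddle point, C9-C5 measures 2.10 Å to 2.45 Å in eight of ten of the card's reactions; the estimate, their median, is 2.33 Å, the calculated length 2.27 Å, 0.06 Å apart; C3-O7 measures 1.68 Å to 2.10 Å in eight of ten of the card's reactions; the estimate, their median, is 1.82 Å, the calculated length 1.75 Å, 0.07 Å apart. C9-C5 is the longer of the two forming bonds in the card's estimate and in the calculation alike. The saddle point is early, judged by how far the bond changes have come.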